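The bonds to make and break run between the labelled atoms of `C[c:3]1[n:1]o[c:7](CO)[cH:5]1>>C[C:3]1=[CH:5][C:7]2(CO)O[N:1]12`. In this step a carbon-nitrogen bond forms, an aromatic carbon-carbon bond becomes a double bond, an aromatic carbon-carbon bond becomes a single bond, an aromatic carbon-nitrogen bond becomes a single bond, an aromatic carbon-oxygen bond becomes a single bond and an aromatic nitrogen-oxygen bond becomes a single bond; the steps of its class, steps that start from one molecule, taken from two public data sets and computed anew, all share this pattern of bonds between the same elements. Membership goes by the changing bonds and by which of them share an atom, not by what else the molecule bears; the largest member has 10 non-hydrogen atoms.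

One bond has to be made, C7-N1, and it joins two ring atoms that are both bonded to the ring oxygen. The starting molecule is an isoxazole: a five-membered ring of N1, C3, C5, C7 and one oxygen, with that oxygen bonded to both N1 and C7. C3 bears a methyl group, C5 bears one hydrogen and C7 bears a hydroxymethyl group. N1 carries no substituent. Three further ring bonds change their order. C7-C5 drops to a single bond, C3-N1 drops to a single bond, and C3-C5 rises to a double bond. The product is a bicycle in which the new C7-N1 bond is shared by two rings: a three-membered ring of C7, N1 and the oxygen, and a four-membered ring of C7, N1, C3 and C5. C7 now bears the oxygen, N1, C5 and the hydroxymethyl group, all by single bonds. N1 has three single bonds, to the oxygen, C3 and C7. C3 bears the methyl group and N1 and is double-bonded to C5, which carries its hydrogen.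

The two barriers are taken from the minimum at the reactant end of the path; one level serves throughout, B3LYP-D3(BJ)/def2-SVP in the gas phase, for geometries and harmonic frequencies too; in this class one molecule passes through the saddle point. Vibrations keep half a quantum each even at absolute zero: the zero-point energy; its change on the way to the saddle point goes into the barrier. The electronic barrier of this step, 93.9 kcal/mol, becomes 90.0 kcal/mol with zero-point energy: the correction amounts to -3.9 kcal/mol. 32 steps of the class are counted: their median correction is -3.2 kcal/mol, and four of five run from -3.6 kcal/mol to -2.5 kcal/mol; this step's correction lies under that range. To estimate a further step of this class, take 3.2 kcal/mol off its electronic barrier and expect to be within 0.7 kcal/mol, as for at least four in five counted steps. Here: 93.9 kcal/mol less 3.2 kcal/mol leaves 90.7 kcal/mol, against 90.0 kcal/mol computed: 0.7 kcal/mol apart, inside the margin; the margin is the longer of that range's two sides from the median, so a step beyond the end nearer the median can still lie inside it.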